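Let us take stock of what the forecaster could see, and what not. It had the two drawn structures, the list of bonds that change, and the method to be used. It had no number from the calculation. You are in the same position for a moment, so look at the reactant `[H]/N=[C:6](/C)[CH2:4][CH:7]=[C:3]=O` and the product `[H]/N=[C:6](/C)[C:3](=O)[CH:7]=[CH2:4]`.

What can you read off the drawings? In the reactant the imine carbon C6 is bonded to the methylene carbon C4, C4 is bonded to C7, and C7 carries a double bond to the ketene carbon C3. In the product C6 sits on C3, which is now a ketone carbon, and C4 is the outer carbon of a vinyl group. So C6-C4 breaks and C3-C6 forms. C3-C7 drops to a single bond, and C7-C4 rises to a double bond. The four reacting atoms C6, C4, C7 and C3 make up a ring of four at the transition state.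

How did the forecaster go on from there? The forecaster pictured C6 partly bonded to both C4 and C3 at once in that four-membered ring. It reasoned that a shift of this kind would normally be resisted by orbital symmetry. The forecaster argued that an in-plane orbital on the ketene carbon and the lone pair of the imine nitrogen should ease that resistance, so that the barrier would come out below that of a shift among carbon atoms alone. The forecaster thought that the imine group and the methyl group on C6 would steady whatever character builds up on the migrating carbon. Even so, it expected the step to stay costly. The forecaster judged the product to be much more stable than the reactant, so it expected the forming bond C3-C6 to be the longer of the two and the breaking bond C6-C4 to be only moderately stretched. With bond order shared around the ring, the forecaster concluded that the transition state would be central.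

Now to the calculation, geometry first. The saddle point shows 1.92 Å for C6-C4 and 1.84 Å for C3-C6 at the transition state. The forecaster's guess that the forming bond C3-C6 would be the longer of the two does not hold. A word on terms: by bond order is meant the Wiberg bond order in the IAO basis, by charge the IAO charge, at B3LYP-D3(BJ)/def2-SVP on the data set's geometries. The calculation gives a bond order of 0.52 for C6-C4 at the transition state and a bond order of 0.53 for C3-C6. Around the rest of the ring it gives a bond order of 1.38 for C3-C7 and a bond order of 1.31 for C7-C4. On the pair as a whole: the two forming and breaking bonds have made 52% of their change in bond order on average.

How high is the saddle point? A convention comes before the answer: what follows is electronic energy at B3LYP-D3/TZVP in the gas phase wherever nothing else is named, with each barrier counted from the reactant as the data set optimised it on its own. The RGD1 data set gives the energies, at B3LYP-D3/TZVP; ours, on the set's geometries, are the bond orders and charges, at B3LYP-D3(BJ)/def2-SVP; the set assigned the saddle point to this reaction with a trained classifier, and it reports no path followed from it at a DFT level. The data set lists this step in the opposite direction: the side told here as the reactant is the one that it lists as the product, and the barrier told here is counted from the data set's own energies of the saddle point and of that side. The calculation gives a barrier of 73.2 kcal/mol in electronic energy at B3LYP-D3/TZVP in the gas phase (above the reactant as the data set optimised it on its own). For the two sides it gives a reaction energy in electronic energy at B3LYP-D3/TZVP in the gas phase (between the molecules of the two sides, each as the data set optimised it on its own) that comes to -3.6 kcal/mol. The way back has a 76.9 kcal/mol reverse barrier in electronic energy at B3LYP-D3/TZVP in the gas phase (above the product as the data set optimised it on its own).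

Now you can go through the items one by one. On the breaking bond: the blind forecast of 2.00 Å for C6-C4 at the transition state is 0.08 Å longer than the calculated value and counts as a hit. On the forming bond: the forecast of 2.20 Å for C3-C6 is 0.36 Å longer than the calculated value. On the place of the saddle point: the blind forecast that the transition state would be central holds: the saddle point is central. On the barrier: the blind forecast of 38.0 kcal/mol for the barrier in electronic energy at B3LYP-D3/TZVP in the gas phase (above the reactant as the data set optimised it on its own) lies 35.2 kcal/mol under the calculated value.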